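`C[C:8]1(C)[O:9][CH:4]=[C:1]1C(=O)C(F)(F)F>>C[C:8](C)=[C:1](C(=O)C(F)(F)F)[CH:4]=[O:9]`

`C[C:8]1(C)[O:9][CH:4]=[C:1]1Cl>>C[C:8](C)=[C:1](Cl)[CH:4]=[O:9]`

The two reactions drawn here belong to one class: read from left to right, each is a four-electron ring opening of a 2H-oxete.

The single change between the two structures is the group on C1: the trifluoroacetyl member bears a trifluoroacetyl group there, attached through its carbonyl carbon, and the chloro member bears a chlorine atom. Each reactant is a four-membered ring of three carbons and one oxygen, with one carbon-carbon double bond in the ring. In the ring, O9 is bonded to C8 and to C4, C4 carries one hydrogen and is double-bonded to C1, and C1 is single-bonded to C8, which bears two methyl groups. In both reactions O9-C8 breaks and the ring opens. O9-C4 rises to a double bond, C1-C8 rises to a double bond, and C4-C1 drops to a single bond. The group that differs therefore stands on neither end of the breaking bond: C1 is directly next to C8, one of those ends. Each product is an open-chain aldehyde with C4 as its carbonyl carbon. In it, C1 is bonded to C4 and to the group that differs, and is double-bonded to C8, which keeps its two methyl groups.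

A gap is called only where it is larger than 1.0 kcal/mol; the two barriers have the same kind of zero: the reactant at its lowest located minimum; the barriers are given at B3LYP-D3(BJ)/def2-SVP, in the gas phase, all of them; no structure is optimised anew for the other kind of energy: geometries and harmonic frequencies are those of B3LYP-D3(BJ)/def2-SVP; to get the zero-point-corrected energy, the harmonic vibrations' zero-point energy is added to the electronic energy.

In electronic energy the barrier is 18.9 kcal/mol for the trifluoroacetyl member and 24.6 kcal/mol for the chloro member: the two lie 5.7 kcal/mol apart, and the trifluoroacetyl member has the lower barrier.

In the zero-point-corrected energy one finds a barrier of 17.1 kcal/mol for the trifluoroacetyl member and of 22.8 kcal/mol for the chloro member: the two lie 5.7 kcal/mol apart, and the trifluoroacetyl member has the lower barrier.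

The change from electronic energy to the zero-point-corrected energy moves the trifluoroacetyl member's barrier by -1.8 kcal/mol and the chloro member's by -1.8 kcal/mol: taken as the chloro member's barrier less the trifluoroacetyl member's, the gap is +5.7 kcal/mol before the change and after, the same to the tenth.

Taking the counted pairs of the class together, 368 pairs of 264 reactions, the median size of a barrier's move is 1.8 kcal/mol, that of a gap's move 0.1 kcal/mol; 0.3 kcal/mol or less is the move of eight gaps in ten; among the 296 pairs with a called gap in electronic energy the order is the same in the zero-point-corrected energy for 291, the other way round for none and too close to call for 5; the count takes in this pair too.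

Turning to a further pair of the class, the gap in electronic energy carries over to the zero-point-corrected energy as it is, within 0.3 kcal/mol in eight cases of ten; a barrier by itself moves by 1.8 kcal/mol in the median, at least twice as far as a gap (0.1 kcal/mol); how true the harmonic treatment is lies outside these numbers.

This pair's gap moves by 0.0 kcal/mol, within the allowance of 0.3 kcal/mol; and the order stands: the lower barrier is the trifluoroacetyl member's in electronic energy and in the zero-point-corrected energy.

How often such an estimate holds was counted on some computed cases of the class; for further cases it may hold less often.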